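Where on its path does the saddle point of this step lie, and how does that place compare with the other steps of its class?

At the reactant end of the path, before any bond has started to change, the two partners are still unbonded to each other, and the reaction as drawn is `[CH:3]#[N+:7][S-:8].C[C:9](C)=[CH:4]c1ccc(Br)cc1>>C[C:9]1(C)[CH:3]=[N:7][S:8][C@@H:4]1c1ccc(Br)cc1`. The step drawn here, read from left to right, is a 1,3-dipolar cycloaddition of a nitrile sulfide to an alkene.

The nitrile sulfide is a chain of three heavy atoms: C3, N7 and S8. C3 carries one hydrogen and is joined to N7 by a triple bond. N7 carries the formal positive charge and bears no group of its own. S8, joined to N7 by a single bond, carries the formal negative charge and stands at the other end of the chain. The double bond of the alkene joins C9 and C4. C9 bears two methyl groups and no hydrogen. C4 bears one hydrogen and a phenyl ring, and that ring carries a bromine atom on the carbon opposite its link to C4.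

Two bonds form in this step, and each joins one end of the chain to one alkene carbon. The new bond C3-C9 joins the hydrogen-bearing end of the chain to the carbon with the two methyl groups. The new bond S8-C4 joins the sulfur end to the carbon with the bromophenyl group. C9-C4 drops to a single bond. C3-N7, drawn as a triple bond in the reactant, is drawn as a double bond in the product. No bond breaks outright: every atom of both partners stays in the one product molecule. The formal charges on N7 and S8 are gone from the product, which is drawn neutral at every atom.

The product holds a five-membered ring of three carbons, one nitrogen and one sulfur. Going round it from C9, the atoms are C3, N7, S8 and C4. C9 still carries its two methyl groups and now has bonds to C3 and C4 as well. C3 keeps its hydrogen. C4 keeps its hydrogen and its bromophenyl group, and it is drawn as a stereocentre of one configuration.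

How far a bond has come means the share that it has made of its change in Wiberg bond order between the path's two ends; energies are electronic, at B3LYP-D3(BJ)/def2-SVP, in the gas phase, counted from the complex of the two partners. The step has a barrier of 13.6 kcal/mol and a reaction energy of -35.7 kcal/mol. At the saddle point C3-C9 measures 2.19 Å (bond order 0.29) and S8-C4 measures 2.96 Å (bond order 0.20). 25%: so far, on the mean, the two forming bonds have come at the saddle point; over 410 steps of the class, computed alike, the median is 27%, and the middle eight tenths run from 22% to 32%: this step lies inside that span. These steps split at their median reaction energy, -33.6 kcal/mol: the more downhill half has its saddle points at a median of 26%, the other half at 29%: in this class the bonds have come less far at the saddle points of the more downhill steps; this step is of the more downhill half. Its class beside two others computed alike, in the order of their median reaction energies; each gives that median and the median of how far the bonds have come at the saddle points: this step's class, 410 steps: -33.6 kcal/mol, 27%; a 6 pi electrocyclic ring closure, 174 steps: -22.7 kcal/mol, 40%; a [1,7]-sigmatropic hydrogen shift, 67 steps: -3.7 kcal/mol, 49%. Within 5 points of the median of this step's class: there lie eight of ten or more of its steps, and so much a next step of the class has to allow for; less far the more downhill that next step is. On the same geometries the more reliable ωB97M-V/def2-TZVP gives this step a barrier of 18.2 kcal/mol and a reaction energy of -45.0 kcal/mol. At ωB97M-V/def2-TZVP the median reaction energy for this step's class would be about -44 kcal/mol in place of -33.6 kcal/mol.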